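A: In `COC(OC)c1cc[c:9](-[c:4]2[n:6][o:3][c:2](=O)[o:1]2)cn1>>COC(OC)c1cc[c:9]([N:6]=[C:4]=[O:1])cn1.O=[C:2]=[O:3]` one bond has to form, C9-N6, and three have to break: C9-C4, N6-O3 and C2-O1.

B: Where do those atoms sit in the reactant?

A: C4, N6, O3, C2 and O1 make up a five-membered ring, and C2 also carries an exocyclic carbonyl oxygen. C9 is the carbon of the six-membered nitrogen ring that holds this five-membered ring, through C4.

B: Then C9 has to move its attachment from C4 to N6?

A: Yes. C9 starts on C4 and ends on N6, and N6 ends between C9 and C4.

B: What becomes of the five-membered ring?

A: It opens at N6-O3 and at C2-O1, and that leaves two fragments. C2, O3 and the exocyclic oxygen depart as carbon dioxide. N6, C4 and O1 stay on C9 as the isocyanate chain.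

B: Follow the two ring oxygens for me.

A: O1 starts between C2 and C4 and ends as the terminal oxygen of the isocyanate, bonded to C4 alone. C4-O1 rises to a double bond. O3 starts between N6 and C2 and ends bonded to C2 alone. O3-C2 rises to a double bond.

B: Does the dimethoxymethyl group take part?

A: It stands on the carbon next to the nitrogen of the six-membered ring, and none of its bonds changes. The six-membered ring keeps its ring bonds as well.

B: And the calculation treats all of this how?

A: As one step, over one saddle point.

B: How high is that saddle point?

A: No structure was relaxed in a solvent: each number there rests on single points at the gas-phase geometries and is set against the gas phase; energies are electronic, at B3LYP-D3(BJ)/def2-SVP, the barrier counted from the minimum at the reactant end of the path; 0.5 kcal/mol or less counts as about the same.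

B: For the step as drawn, the calculation gives a barrier of 41.8 kcal/mol in the gas phase.

A: With the conductor-like model, acetonitrile raises the barrier by 0.1 kcal/mol; toluene leaves it unchanged to the tenth of a kcal/mol: both count as about the same as in the gas phase.

B: With SMD, acetonitrile lowers the barrier by 0.1 kcal/mol; toluene leaves it unchanged to the tenth of a kcal/mol: both count as about the same as in the gas phase.

A: For each solvent the two continuum models, the conductor-like one and SMD, give barriers within 0.5 kcal/mol of each other.

B: The charges are IAO charges.

A: The labelled atoms are C9 of the six-membered ring and C4, N6, O3, C2 and O1 of the five-membered ring: C9-N6 forms, C9-C4, N6-O3 and C2-O1 break, and C4-O1 and O3-C2 each rise to a double bond.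

B: Signs aside, the labelled atoms bear 0.37 e more charge at the transition state than at the reactant end of the path.

A: In every 100 steps computed alike whose labelled atoms bear over 0.10 e more charge, signs aside, at the transition state, acetonitrile in the conductor-like model lowers the barrier in 62, raises it in 17 and leaves it about the same in 21: this step belongs to the 21 with about the same barrier; in SMD acetonitrile leaves this step's barrier about the same.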